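Look at the labels in `COC(=O)[CH-:9][S@@+:1](C)[CH2:2][C:5](c1ncco1)=[CH2:6]>>COC(=O)[C@H:9]([CH2:6][C:5](c1ncco1)=[CH2:2])[S:1]C`: the bond C6-C9 has to be made, and the bond C2-S1 has to be broken.

The step drawn here, read from left to right, is a [2,3]-sigmatropic rearrangement of an allylic sulfonium or ammonium ylide.

What is the reactant? It is a single molecule, `[CH2:6]=[C:5]([CH2:2][S@+:1](C)[CH-:9]C(=O)OC)c1ncco1`, with opposite formal charges on two bonded atoms. C9 carries the negative charge, and it bears one hydrogen and the methyl ester group. S1 carries the positive charge and has three bonds: to C9, to a methyl group and to the methylene carbon C2. Its configuration is drawn as defined. C2 is bonded to C5, and C5 bears a five-membered oxazole ring, attached through the ring carbon that lies between nitrogen and oxygen. C5 is also double-bonded to C6, a terminal methylene carbon.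

Which atoms does the new carbon-carbon bond link? You can trace the chain C9, S1, C2, C5, C6: the new bond joins its two ends. And what becomes of the double bond? C6-C5 drops to a single bond, and C5-C2 rises to a double bond.

What is new in the product, `[CH2:2]=[C:5]([CH2:6][C@H:9]([S:1]C)C(=O)OC)c1ncco1`? C9 is now a neutral stereocentre bearing C6, and S1 is a neutral sulfur with two bonds, to C9 and to its methyl group. C2 is now the terminal methylene carbon.

In this class one molecule passes through the saddle point; level, geometries and harmonic frequencies: B3LYP-D3(BJ)/def2-SVP, gas phase; both barriers count from the reactant at its lowest located minimum. At absolute zero the vibrations still hold energy, the zero-point energy; its change up to the saddle point corrects the electronic barrier. On this step a correction of -0.7 kcal/mol links the electronic barrier, 4.2 kcal/mol, to the barrier with zero-point energy, 3.5 kcal/mol. Over 67 counted steps of the class: a median correction of -0.9 kcal/mol, -1.5 kcal/mol to -0.6 kcal/mol for four in five; this step's correction lies inside that range. Expect a further step's barrier with zero-point energy to be its electronic barrier less 0.9 kcal/mol, with a margin of 0.6 kcal/mol, as in at least four of five counted steps of the class. Applied here the rule yields 3.3 kcal/mol, the calculation 3.5 kcal/mol; that leaves 0.2 kcal/mol, which is inside the margin.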